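In `[cH:8]1[cH:9][cH:5][n:10][n:4][cH:1]1.CC[C:2](C(=O)OC)=[CH2:7]>>CC[C@@:2]1(C(=O)OC)[C@@H:1]2[CH:8]=[CH:9][C@@H:5]([N:10]=[N:4]2)[CH2:7]1`, C5-C7 and C1-C2 are the bonds that have to be made, but what else has to change, and is anything broken?

The step drawn here, read from left to right, is a Diels-Alder reaction of an azine with an alkene or allene.

The azine is pyridazine, `[cH:8]1[cH:9][cH:5][n:10][n:4][cH:1]1`, a six-membered ring in which N4 and N10 stand next to each other, with C1 bonded to N4 and C5 bonded to N10; C8 and C9 complete the ring between C1 and C5. The alkene, `[CH2:7]=[C:2](CC)C(=O)OC`, has its double bond between C7 and C2. C7 is a methylene end, and C2 carries an ethyl group and a methyl ester group. The new bond C5-C7 joins that methylene end to the ring carbon on N10, and the new bond C1-C2 joins the substituted alkene carbon to the ring carbon on N4. No bond breaks outright. C7-C2 drops to a single bond, as do C5-N10, N4-C1, C9-C5 and C8-C1, while N10-N4 and C8-C9 each rise to a double bond. The product, `CC[C@:2]1(C(=O)OC)[CH2:7][C@H:5]2[CH:9]=[CH:8][C@@H:1]1[N:4]=[N:10]2`, is a single molecule, in which C1 and C5 are the bridgeheads of a bicycle whose three bridges each hold two atoms. C1, C2 and C5 are drawn as stereocentres.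

The two reaction energies told here are taken between the separate, relaxed molecules of the two sides, as the product side's energy less the reactant side's; a single level serves throughout, B3LYP-D3(BJ)/def2-SVP in the gas phase, for geometries and harmonic frequencies too; in this class two molecules become one; each species counts as an ideal gas at 1 atm, 298.15 K. This step's reaction energy is -7.1 kcal/mol in electronic energy and 10.2 kcal/mol in free energy: a correction of +17.3 kcal/mol. +14.9 kcal/mol is the entropy term by itself: two freely moving molecules have become one, which trades translation and rotation for vibration; beside the entropy term stands +2.4 kcal/mol of zero-point energy and thermal enthalpy. For the 22,021 computed steps of whatever class in which two molecules become one, the largest with 28 non-hydrogen atoms, the median of the corrections is +18.1 kcal/mol and four in five fall between +16.1 kcal/mol and +19.7 kcal/mol; where no class is known, add 18.1 kcal/mol to the electronic reaction energy and keep a margin of 2.0 kcal/mol. That margin comes from the classes counted, most of them cycloadditions, and does not hold for every class: many steps that join two molecules add only about 15 kcal/mol. In this class by itself 586 steps are counted: a median correction of +18.7 kcal/mol, with four in five from +17.4 kcal/mol to +20.2 kcal/mol; this step lies under that range. With the class known, add 18.7 kcal/mol to a further step's electronic reaction energy to get the one in free energy, with a margin of 1.5 kcal/mol (how far that range reaches from its median); such a margin covers the correction alone and says nothing of how accurate either reaction energy is. Here the rule by the count of molecules yields 11.0 kcal/mol and the calculation 10.2 kcal/mol: a gap of 0.8 kcal/mol, inside that rule's margin of 2.0 kcal/mol. By the class's median, -7.1 kcal/mol plus 18.7 kcal/mol, the estimate for this step is 11.6 kcal/mol: a gap of 1.4 kcal/mol to the computed 10.2 kcal/mol, inside the class's margin of 1.5 kcal/mol; on this step the rule by the count of molecules is the closer of the two; a step beyond the end of the class's range that lies nearer the median can still lie inside the class's margin, which is that range's longer side.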